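What can be read off the drawing before anything is computed? In `COC(=O)[C:4](C)=[N+:3]=[N-:6]` the diazo carbon C4 bears a methyl group and an ester group, and it is bonded to N3, which is bonded in turn to the terminal nitrogen N6. In `COC(OC)[C:9]#[CH:7]` the triple bond joins C7, which carries one hydrogen, to C9, which bears a dimethyl acetal group. The two ends of the diazo unit each need a partner, and the two ends of the triple bond are on offer. That allows exactly two pairings.

What differs between them? On the substituted carbon at nitrogen path, `COC(=O)[C:4](C)=[N+:3]=[N-:6].COC(OC)[C:9]#[CH:7]>>COC(=O)[C@@:4]1(C)[N:3]=[N:6][C:9](C(OC)OC)=[CH:7]1`, C4-C7 forms and N6-C9 forms. On the substituted carbon at carbon path, `COC(=O)[C:4](C)=[N+:3]=[N-:6].COC(OC)[C:9]#[CH:7]>>COC(=O)[C@:4]1(C)[N:3]=[N:6][CH:7]=[C:9]1C(OC)OC`, C4-C9 forms and N6-C7 forms. Each product is a ring of five atoms: C4, N3, N6 and the two alkyne carbons. In both products C4-N3 drops to a single bond, and the ring holds a double bond between C7 and C9 and another between N3 and N6. The acetal group stands next to N6 in the one product and next to C4 in the other.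

Which pairing should one expect from the structures alone? The forecaster reasoned that the diazo unit would act as a nucleophile through C4. The forecaster thought that the two acetal oxygen atoms would pull electron density away from C9 and that C7 would therefore be the carbon most willing to accept that attack. It reasoned that electronic effects would pair C4 with C7 and N6 with C9. The forecaster reasoned that joining C4 to C9 would set two branched groups face to face and that the hydrogen-bearing C7 would spare C4 that meeting. The forecaster expected that the substituted carbon at nitrogen path would have the lower barrier.

Unless the sentence names something else, read every energy as electronic energy at ωB97M-V/def2-TZVP on geometries from B3LYP-D3(BJ)/def2-SVP in the gas phase and every barrier as measured from the separated molecules. On the barriers, the blind forecast that the substituted carbon at nitrogen path would have the lower barrier does not hold: the barrier in electronic energy above the separated molecules at ωB97M-V/def2-TZVP//B3LYP-D3(BJ)/def2-SVP in the gas phase on the substituted carbon at carbon path, 14.7 kcal/mol, and that on the substituted carbon at nitrogen path, 15.5 kcal/mol, are about the same.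

How far apart do the two paths stand, and can the gap carry a verdict? The barrier in electronic energy above the separated molecules at ωB97M-V/def2-TZVP//B3LYP-D3(BJ)/def2-SVP in the gas phase of the substituted carbon at nitrogen path and that of the substituted carbon at carbon path lie 0.8 kcal/mol apart, which counts as about the same. For this pair, the substituted carbon at carbon path and the substituted carbon at nitrogen path lie too close to name a winner.

What do the saddle points themselves look like? On either path the reacting atoms form a ring of five atoms, and the carbonyl group on C4 is s-trans, with its oxygen on the side away from the double bond C4-N3. How long are the forming bonds? The optimised structures have C4-C7 at 2.21 Å and N6-C9 at 2.26 Å at the transition state of the substituted carbon at nitrogen path. Beside this stands C4-C9 at 2.27 Å and N6-C7 at 2.19 Å at the transition state of the substituted carbon at carbon path.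

How far have these bonds changed by this point? Bond orders are Wiberg bond orders in the IAO basis, at B3LYP-D3(BJ)/def2-SVP. Read that way, the mean share of their change in bond order that the two forming bonds have made at the transition state of the substituted carbon at carbon path, 29%, and that at the transition state of the substituted carbon at nitrogen path, 28%, are about the same. And do the two forming bonds keep pace with each other within a path? The synchronicity at the transition state of the substituted carbon at carbon path, 0.98, is larger than that at the transition state of the substituted carbon at nitrogen path, 0.90. Where does this place the saddle point along the way from reactants to product? The transition state is early in both paths.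

What about the far side of the barrier, the two products? The reaction energy in electronic energy between the separate, relaxed molecules of the two sides at ωB97M-V/def2-TZVP//B3LYP-D3(BJ)/def2-SVP in the gas phase on the substituted carbon at carbon path, -53.7 kcal/mol, is lower than that on the substituted carbon at nitrogen path, -50.7 kcal/mol.

One question is left: do the barriers depend on the method that supplied the geometries? The barrier in electronic energy above the separated molecules at B3LYP-D3(BJ)/def2-SVP in the gas phase on the substituted carbon at carbon path, 9.5 kcal/mol, is lower than that on the substituted carbon at nitrogen path, 12.1 kcal/mol.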